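Notes to self on this step: `COC(=O)[N-:2][N+:5](C)=[CH2:6].CO/[CH:7]=[CH:8]/C>>COC(=O)[N:2]1[N:5](C)[CH2:6][C@@H:8](C)[C@@H:7]1OC`. N2 carries the formal negative charge and the ester group. N5 next to it carries the formal positive charge and a methyl group, and C6 is a methylene end double-bonded to N5. On the alkene, C7 bears the methoxy group and C8 bears a methyl group. The step drawn here, read from left to right, is a 1,3-dipolar cycloaddition of an azomethine imine to an alkene. C6-C8 forms and N2-C7 forms, while C6-N5 drops to a single bond and C8-C7 drops to a single bond. The product is a five-membered ring. Going round it, the atoms are N2, N5, C6, C8 and C7.

What would one guess from these structures alone? The forecaster reasoned that the ester group on N2 would spread the negative charge and leave the dipole less reactive. The forecaster argued that the methoxy group would make the C8 end of the alkene nucleophilic. It thought an electron-poor dipole facing an electron-rich alkene should keep the frontier-orbital gap small. The forecaster concluded that this small gap should favour the addition. For the energy of reaction, the forecaster reasoned that trading two pi bonds for two new single bonds and a saturated ring should release energy strongly. It argued that the ester group on the starting dipole and the neighbouring methyl and methoxy groups on the product ring should trim that release.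

This path goes through the exo transition state. Endo and exo go by the alkene's methyl group here, and not by its ether group. Here the level is ωB97M-V/def2-TZVP//B3LYP-D3(BJ)/def2-SVP in the gas phase, energies are told in electronic energy and a barrier is measured from the separated molecules, save where something else is named. The calculation finds a 7.2 kcal/mol barrier at ωB97M-V/def2-TZVP//B3LYP-D3(BJ)/def2-SVP in the gas phase, in electronic energy, above the separated molecules. The blind forecast of 12.0 kcal/mol for the barrier in electronic energy above the separated molecules at ωB97M-V/def2-TZVP//B3LYP-D3(BJ)/def2-SVP in the gas phase was 4.8 kcal/mol too high.

Now the kind of energy, one term at a time. Zero-point energy is the vibrational energy that a molecule keeps even in its lowest state. With that term the climb comes to an 8.3 kcal/mol barrier at ωB97M-V/def2-TZVP//B3LYP-D3(BJ)/def2-SVP in the gas phase, in electronic energy with zero-point energy, above the separated molecules. Enthalpy is next, with an 8.0 kcal/mol barrier at ωB97M-V/def2-TZVP//B3LYP-D3(BJ)/def2-SVP in the gas phase, in enthalpy, above the separated molecules. Harmonic free energy brings a 21.5 kcal/mol barrier at ωB97M-V/def2-TZVP//B3LYP-D3(BJ)/def2-SVP in the gas phase, in free energy (harmonic, 1 atm), above the separated molecules. With low modes treated after Grimme, the climb is a 21.8 kcal/mol barrier at ωB97M-V/def2-TZVP//B3LYP-D3(BJ)/def2-SVP in the gas phase, in free energy (low modes after Grimme, 1 atm), above the separated molecules. Then the standard state: the harmonic treatment has a 19.6 kcal/mol barrier at ωB97M-V/def2-TZVP//B3LYP-D3(BJ)/def2-SVP in the gas phase, in free energy (harmonic, 1 M), above the separated molecules. The Grimme treatment has a 19.9 kcal/mol barrier at ωB97M-V/def2-TZVP//B3LYP-D3(BJ)/def2-SVP in the gas phase, in free energy (low modes after Grimme, 1 M), above the separated molecules.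

From where is the climb counted? The two partners also form a complex, and that minimum serves as a second zero. Counting from it, the calculation has a 9.0 kcal/mol barrier at ωB97M-V/def2-TZVP//B3LYP-D3(BJ)/def2-SVP in the gas phase, in electronic energy, above the complex of the two partners. The Grimme free energy from that complex is a 10.9 kcal/mol barrier at ωB97M-V/def2-TZVP//B3LYP-D3(BJ)/def2-SVP in the gas phase, in free energy (low modes after Grimme, 1 atm), above the complex of the two partners.

Last, where the step leads. The step has a reaction energy of -46.9 kcal/mol at B3LYP-D3(BJ)/def2-SVP in the gas phase, in electronic energy, between the minima at the two ends of the path. It also has a reaction energy of -53.5 kcal/mol at ωB97M-V/def2-TZVP//B3LYP-D3(BJ)/def2-SVP in the gas phase, in electronic energy, between the minima at the two ends of the path. The calculation adds a reaction energy of -55.8 kcal/mol at ωB97M-V/def2-TZVP//B3LYP-D3(BJ)/def2-SVP in the gas phase, in electronic energy, between the separate, relaxed molecules of the two sides. The blind forecast of -32.0 kcal/mol for the reaction energy in electronic energy between the separate, relaxed molecules of the two sides at ωB97M-V/def2-TZVP//B3LYP-D3(BJ)/def2-SVP in the gas phase was 23.8 kcal/mol too high.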